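`C/[N:7]=[N+:5](\C)[N-:4]C.[CH2:6]=[CH2:9]`

The ring in which the bonds change has five atoms at the transition state, N7, N5, N4, C9 and C6, and the step that assembles it is drawn as `C/[N:7]=[N+:5](\C)[N-:4]C.[CH2:6]=[CH2:9]>>C[N:7]1[N:5](C)[N:4](C)[CH2:9][CH2:6]1`. One reactant, `C/[N:7]=[N+:5](\C)[N-:4]C`, is an open chain of three nitrogens. N7 is joined to N5 by a double bond, N5 is joined to N4 by a single bond, and each of the three nitrogens bears one methyl group. The formal charges stand on two of these atoms: N5 carries the plus, N4 carries the minus, and N7 carries none. The other reactant, `[CH2:6]=[CH2:9]`, is ethene, with two hydrogens on each of C6 and C9 and a double bond between them.

The two ends of the nitrogen chain are N7 and N4, and the two ends of the alkene are C6 and C9. The ends meet: N7-C6 forms, and N4-C9 forms in the same step. These are the two new bonds, and they turn an open chain and an alkene into one cyclic molecule. Both carbons of ethene carry the same substituents, so the connectivity of the product is the same whichever carbon meets which nitrogen. N7-N5 drops to a single bond, and C6-C9 drops to a single bond. The product, `CN1CCN(C)N1C`, is drawn as a saturated ring of five atoms, with three nitrogens in a row and two methylene carbons. Each of its nitrogens keeps its methyl group, and both formal charges are gone.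

The remaining question is how high the barrier of this step stands.

Energies are electronic, at B3LYP-D3(BJ)/def2-SVP; the barrier is counted from the complex of the two partners; each number in a solvent rests on single points at the gas-phase geometries and is set against the gas phase; 0.5 kcal/mol or less counts as about the same. The calculation gives this step a barrier of 20.1 kcal/mol in the gas phase. In acetonitrile the conductor-like model raises the barrier by 1.1 kcal/mol and SMD raises it by 0.2 kcal/mol: the second counts as about the same as in the gas phase. In toluene the conductor-like model raises the barrier by 0.6 kcal/mol and SMD lowers it by 0.4 kcal/mol: the second counts as about the same as in the gas phase. Acetonitrile and toluene leave the barrier about where the other does, 0.5 kcal/mol apart, both in the conductor-like model. The charges are IAO charges. The labelled atoms are the three nitrogens N7, N5 and N4 of the chain and the two carbons C6 and C9 of ethene; at them N7-C6 and N4-C9 form, and N7-N5 and C6-C9 drop to a single bond. The labelled atoms bear 0.29 e less charge, whatever its sign, at the transition state than at the reactant end of the path. Of every 100 steps computed alike whose labelled atoms bear over 0.10 e less charge, signs aside, at the transition state, acetonitrile in the conductor-like model lowers the barrier in 31, leaves it about the same in 36 and raises it in 33: this step is one of the 33 with the higher barrier; in SMD acetonitrile leaves this step's barrier about the same.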